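In `[CH:3]#[N+:5][NH-:8].C/[CH:1]=[CH:7]/C=O>>C[C@H:1]1[NH:8][N:5]=[CH:3][C@@H:7]1C=O`, the terminal carbon C3 of the first reactant carries one hydrogen, the terminal nitrogen N8 carries one hydrogen and the formal negative charge, and the central nitrogen N5 carries the formal positive charge; in the second reactant, the alkene carbon C1 bears a methyl group and the alkene carbon C7 an aldehyde group, with one hydrogen on each and the two groups trans across C7-C1. The step drawn here, read from left to right, is a 1,3-dipolar cycloaddition of a nitrile imine to an alkene. The product is a neutral five-membered ring of C1, N8, N5, C3 and C7, with no formal charges. Two bonds are new: C3-C7 forms between the terminal carbon and the alkene carbon bearing the aldehyde group, and N8-C1 forms between the terminal nitrogen and the alkene carbon bearing the methyl group. No bond is gone outright. C7-C1 drops to a single bond, and C3-N5, drawn triple in the first reactant, is drawn double in the ring. C1 and C7 are stereocentres in the product. Both levels are run on one set of geometries, from B3LYP-D3(BJ)/def2-SVP; a reaction energy is the difference between the separate, relaxed molecules of the two sides; electronic energies in the gas phase are used throughout. The reaction energy of this step is -52.4 kcal/mol at B3LYP/def2-SVP, -58.1 kcal/mol at B3LYP-D3(BJ)/def2-SVP: the reaction energy shifts by -5.7 kcal/mol. In this class, with 323 steps counted, the same change of level shifts the reaction energy by -7.1 kcal/mol in the median, by -9.2 kcal/mol to -5.6 kcal/mol in eight of ten; among those counted, this step lies inside that span. Given a further step of the class, the reaction energy at B3LYP-D3(BJ)/def2-SVP is estimated as the one at B3LYP/def2-SVP less 7.1 kcal/mol, usually to within 2.1 kcal/mol, that span's farthest reach from its median; it is the shift's spread that the margin measures: how near either level comes to the true value is another matter. On this step: -52.4 kcal/mol less 7.1 kcal/mol gives -59.5 kcal/mol; the value computed at B3LYP-D3(BJ)/def2-SVP is -58.1 kcal/mol, 1.4 kcal/mol away, inside the margin.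

How often such an estimate holds was counted on some computed cases of the class; for further cases it may hold less often.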